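`Clc1ccc([N:7]=[N+:5]=[N-:1])cc1.CO[C:9](C)=[CH2:8]`

Let us put one position on the board: C9, the alkene carbon that bears a methyl group and one further group, and that further group is what we vary. We try five there: methoxy, acetyl, methylsulfonyl, acetamido and ethoxy. The other partner stays the same throughout, the aryl azide `[N-]=[N+]=Nc1ccc(Cl)cc1`, with a chlorine across the ring from the azide. We take the methoxy alkene `C=C(C)OC` as our model and draw its reaction in full, with labels on the reacting atoms: `Clc1ccc([N:7]=[N+:5]=[N-:1])cc1.CO[C:9](C)=[CH2:8]>>CO[C@:9]1(C)[N:1]=[N:5][N:7](c2ccc(Cl)cc2)[CH2:8]1`.

Let us read that drawing slowly. N7 is the azide nitrogen bonded to the aryl ring, N5 is the middle nitrogen and N1 is the terminal one. On the alkene, C8 is the methylene end and C9 is the substituted end. Two bonds form, N7-C8 and N1-C9, and the reacting atoms make a ring of five atoms. In the drawn product, C8-C9 drops to a single bond and N7-N5 drops to a single bond. The same labels serve all five members, and the one thing that differs is the group on C9.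

Where does that group sit relative to the reacting atoms? It stands directly on C9, the carbon that receives N1, and its neighbour C8 receives N7. We can sort the five by the atom that joins the group to C9. Methoxy and ethoxy join through oxygen, and they differ by one carbon at the end of the chain. Acetamido joins through nitrogen, and that nitrogen bears a hydrogen and a carbonyl group. Acetyl joins through the carbon of its carbonyl group. Methylsulfonyl joins through sulfur, which bears two oxygens and a methyl group. A second sorting goes by the carbonyl group: in acetyl it stands directly on C9, in acetamido it stands one nitrogen away, and the other three members have none.

That leaves us with some open questions. How high is the climb in each member? What does the reaction energy do from member to member? How long are the two new bonds at the transition state, and what charges do C8 and C9 carry there?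

One convention for the board: here the level is ωB97M-V/def2-TZVP//B3LYP-D3(BJ)/def2-SVP in the gas phase, energies are told in electronic energy and a barrier is measured from the complex of the two partners, save where something else is named. Now the climbs themselves, in rising order of the barrier in electronic energy above the complex of the two partners at ωB97M-V/def2-TZVP//B3LYP-D3(BJ)/def2-SVP in the gas phase: the acetyl member, 22.4 kcal/mol, and the methylsulfonyl member, 22.8 kcal/mol, about the same; the acetamido member, 27.1 kcal/mol, and the methoxy member, 27.4 kcal/mol, and the ethoxy member, 27.7 kcal/mol, about the same. The spread across the members comes to a range of 5.3 kcal/mol between the lowest and the highest value of the barrier in electronic energy above the complex of the two partners at ωB97M-V/def2-TZVP//B3LYP-D3(BJ)/def2-SVP in the gas phase in the series.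

Next we turn to the whole step, one quantity at a time. From end to end of the path the calculation places the members, in rising order of the reaction energy in electronic energy between the minima at the two ends of the path at ωB97M-V/def2-TZVP//B3LYP-D3(BJ)/def2-SVP in the gas phase: the methoxy member, -27.5 kcal/mol, and the ethoxy member, -27.1 kcal/mol, and the methylsulfonyl member, -27.1 kcal/mol, about the same; the acetyl member, -25.7 kcal/mol, and the acetamido member, -25.0 kcal/mol, about the same.

Now we go to the saddle point, and one more convention comes in here: the bond orders are of Wiberg's kind, in the IAO basis and the charges are IAO charges, at B3LYP-D3(BJ)/def2-SVP. Where on the path does it stand? The transition state is early in all five members. How long is the bond that reaches the substituted carbon? For N1-C9 the optimised structures give, in rising order of the length of N1-C9 at the transition state: the acetamido member, 2.17 Å, and the ethoxy member, 2.18 Å, and the methoxy member, 2.18 Å, and the methylsulfonyl member, 2.18 Å, about the same; the acetyl member, 2.24 Å. And how do the two new bonds compare within one member? Let us take two members with different joining atoms: N7-C8 at the transition state of the acetyl member, 2.08 Å, is shorter than N1-C9, 2.24 Å, and N1-C9 at the transition state of the methoxy member, 2.18 Å, is longer than N7-C8, 2.14 Å. The sulfur member deserves its own line: N7-C8 at the transition state of the methylsulfonyl member, 2.11 Å, is shorter than N1-C9, 2.18 Å, and at the transition state of the methylsulfonyl member, N7-C8 and N1-C9 are about equally far along.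

Now the charges, with the members as our contrast. We start at the methylene end, where the computed structures show a charge of -0.21 e on C8 at the transition state of the acetyl member and a charge of -0.24 e on C8 at the transition state of the methylsulfonyl member. Beside them stand a charge of -0.26 e on C8 at the transition state of the acetamido member, a charge of -0.28 e on C8 at the transition state of the methoxy member and a charge of -0.28 e on C8 at the transition state of the ethoxy member.

Does the charge on C8 go along with the barrier here?

Among the five members, in every pair that differs in both, the lower barrier in electronic energy above the complex of the two partners at ωB97M-V/def2-TZVP//B3LYP-D3(BJ)/def2-SVP in the gas phase goes with the less negative charge on C8 at the transition state; in one further pair the barrier differs though that charge does not.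

Now we cross to C9, the atom that bears the group. For its charge the calculation has the members, in rising order of the charge on C9 at the transition state: the methylsulfonyl member, -0.21 e; the acetyl member, -0.05 e; the acetamido member, 0.10 e; the ethoxy member, 0.21 e, and the methoxy member, 0.21 e, about the same.

Does the charge on C9 go along with the barrier here?

Among the five members, in every pair that differs in both, the lower barrier in electronic energy above the complex of the two partners at ωB97M-V/def2-TZVP//B3LYP-D3(BJ)/def2-SVP in the gas phase goes with the more negative charge on C9 at the transition state.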